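Let us write the step on the board and look at it before we ask for any number: `CS[C:6](=[S:3])[O:9][CH2:1][CH2:2]c1ccc(C#N)cc1>>CS[C:6]([SH:3])=[O:9].N#Cc1ccc([CH:2]=[CH2:1])cc1`. On the left, C1 is a methylene carbon bonded to O9, and O9 is bonded to C6. C6 also carries a methylthio group and is doubly bonded to S3. Next to C1 stands C2, which carries H2 and a benzene ring with a cyano group para to C2. On the right we have two molecules: `CS[C:6](=[O:9])[SH:3]`, where S3 holds the former H2 and O9 is doubly bonded to C6, and the alkene `C=Cc1ccc(C#N)cc1`.

As drawn, from left to right, this step is a Chugaev elimination.

Reading across the arrow, H2-S3 forms, H2-C2 breaks and C1-O9 breaks. C2-C1 rises to a double bond, O9-C6 rises to a double bond, and C6-S3 drops to a single bond. The saddle point and the minima on both sides are optimised at B3LYP-D3(BJ)/def2-SVP. At that saddle point the reacting atoms form a ring of six atoms: S3, H2, C2, C1, O9 and C6. Every other level on our board is a single point on those geometries.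

So we have three questions. How high is this saddle point? What does each other level do to that figure? And how do the two sides of the step stand to each other?

One convention before the numbers: unless the sentence names something else, read every energy as electronic energy at B3LYP-D3(BJ)/def2-SVP in the gas phase and every barrier as measured from the reactant at its lowest located minimum.

We take the differences first, one functional after another, and we begin with the level that shares its basis set with the geometry's own level. For this saddle point, from B3LYP-D3(BJ)/def2-SVP to PBE0-D3(BJ)/def2-SVP//B3LYP-D3(BJ)/def2-SVP the barrier, counted from the reactant at its lowest located minimum, rises by 2.2 kcal/mol; both barriers are in electronic energy in the gas phase. Now we change both functional and basis set. For the same structures, from B3LYP-D3(BJ)/def2-SVP to M06-2X/6-31G(d)//B3LYP-D3(BJ)/def2-SVP the barrier, counted from the reactant at its lowest located minimum, rises by 9.4 kcal/mol; both barriers are in electronic energy in the gas phase. We then turn to one further level, again with its own functional and its own basis set. Here, from B3LYP-D3(BJ)/def2-SVP to ωB97M-V/def2-TZVP//B3LYP-D3(BJ)/def2-SVP the barrier, counted from the reactant at its lowest located minimum, rises by 5.9 kcal/mol; both barriers are in electronic energy in the gas phase.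

Now the heights themselves, in the same order, with the geometry's own level at the top of the column. The calculation gives this step a 37.4 kcal/mol barrier above the reactant at its lowest located minimum, in electronic energy at B3LYP-D3(BJ)/def2-SVP in the gas phase. Beneath it we write a 39.6 kcal/mol barrier above the reactant at its lowest located minimum, in electronic energy at PBE0-D3(BJ)/def2-SVP//B3LYP-D3(BJ)/def2-SVP in the gas phase. The third line on the board carries a 46.8 kcal/mol barrier above the reactant at its lowest located minimum, in electronic energy at M06-2X/6-31G(d)//B3LYP-D3(BJ)/def2-SVP in the gas phase. The fourth line carries a 43.3 kcal/mol barrier above the reactant at its lowest located minimum, in electronic energy at ωB97M-V/def2-TZVP//B3LYP-D3(BJ)/def2-SVP in the gas phase.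

That leaves our third question, on the two sides of the arrow, and we keep the same order of levels. We start the new column with an 11.9 kcal/mol reaction energy between the separate, relaxed molecules of the two sides, in electronic energy at B3LYP-D3(BJ)/def2-SVP in the gas phase. Beneath it comes a 16.2 kcal/mol reaction energy between the separate, relaxed molecules of the two sides, in electronic energy at PBE0-D3(BJ)/def2-SVP//B3LYP-D3(BJ)/def2-SVP in the gas phase. The third entry is an 18.6 kcal/mol reaction energy between the separate, relaxed molecules of the two sides, in electronic energy at M06-2X/6-31G(d)//B3LYP-D3(BJ)/def2-SVP in the gas phase. The column closes with a 10.9 kcal/mol reaction energy between the separate, relaxed molecules of the two sides, in electronic energy at ωB97M-V/def2-TZVP//B3LYP-D3(BJ)/def2-SVP in the gas phase.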